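How high is the barrier that one ring of this molecule must cross on its way out of the chair?

The drawing comes first: `C1N(/C(=N/[H])N)Cc2cc(ccc2C1)O[C@@H](c1ccc(cc1)[O:7][CH:5]1[CH2:4][CH2:1][N:2](/C(=N/[H])c2ccc(cc2)OC)[CH2:6][CH2:3]1)C(=O)O`

The moving part is the saturated ring C6-C3-C5-C4-C1-N2, with N2 bonded back to C6. N2 carries an amidine carbon, and that carbon bears a methoxyphenyl group. C5, opposite N2 in the ring, carries O7, which leads to a benzene ring. At the far side of that benzene ring sits a carbon holding a carboxylic acid and an ether oxygen, and the oxygen reaches a fused bicyclic unit with another amidine on its ring nitrogen.

The motion is a piperidine ring moving out of its chair. O7 on C5 is equatorial in the starting chair. A neural network potential named OrbMol v2 supplied both energies and geometries.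

The forecaster took an ordinary cyclohexane-type ring as the yardstick, reasoning that leaving the chair meant passing through a half-chair-like region where several ring torsions were eclipsed at once. N2, flattened by conjugation with the amidine, was thought to have softer torsions around it and to contribute less eclipsing, which should trim both the barrier and the energy of the twist form. O7 was judged to stay roughly equatorial-like along the path, needing only modest reorientation to avoid the hydrogens on C3 and C4, and to add little penalty. The amidine on N2 was credited with some strain against the equatorial hydrogens on C1 and C6, strain that the twist form could partly relieve. The distant acid, the other amidine and the bicyclic part were set aside as too far away, with gas-phase folding as possible small noise. The forecaster therefore committed to a barrier slightly below the carbocyclic value and to a product still clearly uphill of the chair.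

The potential imitates ωB97M-V in def2-TZVPD. From the chair the ring passes to a boat-like form. The angle sum at N2 goes from about 350° in the chair to 358° in the transition state and to about 350° in the boat-like form. The total pucker of the ring goes from 0.57 Å in the chair to 0.60 Å in the transition state and to 0.76 Å in the boat-like form.

Gas-phase electronic energy is meant, measured from the starting minimum. The path from the chair crosses a saddle point 8.8 kcal/mol above the start. The path started from one initial conformer. The guess for the barrier, 9.8 kcal/mol, lay 1.0 kcal/mol too high. The end lies 5.8 kcal/mol above the start. The profile also gives 3.0 kcal/mol for the reverse step. On end minus start the forecaster offered 4.6 kcal/mol, which is 1.2 kcal/mol too low. This is the first leg of a ring inversion; the way on to the other chair was not computed.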